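`O=C/[CH:3]=[CH:4]/[O:9][CH2:2][CH:8]=[CH2:7]`

A formyl group sits on C3 of the reactant `O=C/[CH:3]=[CH:4]/[O:9][CH2:2][CH:8]=[CH2:7]`, and C3 also carries one hydrogen. C3 shares a double bond with C4, which carries one hydrogen and the ether oxygen O9; as drawn, the formyl group and O9 stand trans across that double bond. O9 also carries a chain of three carbons. Its methylene carbon C2 is attached to O9, C8 is the middle carbon with one hydrogen, and C7 is a methylene end joined to C8 by a double bond. Only hydrogens stand on C2, C8 and C7, and the formyl group on C3 is thus the one substituent on the reacting atoms. Read along the molecule, the six atoms C3, C4, O9, C2, C8 and C7 make an open chain with a double bond at each end and the ether oxygen inside. In the reaction, C3-C7 forms and O9-C2 breaks. In the same step, C4-O9 rises to a double bond, C2-C8 rises to a double bond, C3-C4 drops to a single bond and C8-C7 drops to a single bond. At the transition state the reacting atoms form a chair-shaped ring of six atoms. The product is `O=C[C@H:3]([CH2:7][CH:8]=[CH2:2])[CH:4]=[O:9]`, an open-chain dialdehyde. C4 and O9 now make up a second formyl group, and O9 is a carbonyl oxygen. C3 carries the original formyl group, this new formyl group, one hydrogen and C7. C7 is now a methylene carbon between C3 and C8, and C2 is the methylene end of the double bond, with its bond to oxygen gone. The three-carbon chain has thus moved from O9 to C3, attached through the end that was free in the reactant.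

53 reactions that we have computed ourselves make up a card of this reaction's class: each, as drawn, a Claisen-type [3,3]-sigmatropic rearrangement of an allyl vinyl or allyl aryl ether, sulfide or amine, each with a path that joins its two ends; all of them are computed here along the path that passes through a chair-shaped saddle point, start from a 1-substituted allyl vinyl ether, and vary in the (E) group on the end carbon of the vinyl part. A barrier counts from the minimum at the reactant end of the path; all energies are electronic, at ωB97M-V/def2-TZVP//B3LYP-D3(BJ)/def2-SVP in the gas phase. From 28.3 kcal/mol to 32.2 kcal/mol run the middle eight tenths of the card's barriers; the median of all is 30.5 kcal/mol. How far such an estimate carries, the members show: left out in turn and given the median of the others, they are missed by 1.0 kcal/mol on the mean; for 79% of them the estimate lies within two kcal/mol. The card's estimate for this reaction, made without it, comes to 30.5 kcal/mol. Its calculated barrier is 33.2 kcal/mol. That lies over the upper end of the span of the card's middle eight tenths. The estimate came out 2.7 kcal/mol too low, a miss larger than the card's mean error of 1.0 kcal/mol. At the saddle point, for C3-C7 the card's middle eight tenths run from 2.35 Å to 2.40 Å, the card's estimate is 2.36 Å, the calculated length 2.38 Å; for O9-C2 the card's middle eight tenths run from 1.92 Å to 1.98 Å, the card's estimate is 1.95 Å, the calculated length 1.99 Å. By how far its bonds have changed, this is a central transition state.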